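What can be read from the drawing before any energy is asked for? In `FC(F)(F)O/[CH:2]=[CH:6]/[CH2:7][O:8][CH:5]=[CH2:3]` a trifluoromethoxy group sits on C2, one end of the C6-C2 double bond. C6 is joined to the methylene carbon C7, C7 to the ether oxygen O8, and O8 to the vinyl unit made of C5 and C3. On the way to `FC(F)(F)O[C@H:2]([CH2:3][CH:5]=[O:8])[CH:6]=[CH2:7]` the C3-C2 bond forms and the O8-C7 bond breaks. C5-O8 rises to a double bond, giving an aldehyde, and C7-C6 rises to a double bond, giving a terminal vinyl group. C3-C5 drops to a single bond, and C6-C2 drops to a single bond. At the saddle point the reacting atoms form a ring of six atoms in a boat shape.

How high should that boat lie? The forecaster reasoned that a boat would suffer from eclipsing across the forming and breaking bonds, so that its barrier should exceed that of a chair. It thought that the oxygen on C2 would steady positive charge developing there and would ease the cleavage at C7. The forecaster judged that the trifluoromethyl group would mute this help, and it expected some lowering to remain. For the reaction energy, the forecaster argued that the new carbonyl should outweigh the alkene it replaces, and it thought the lost conjugation of oxygen with the alkene would count against this only slightly.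

Before a number can mean anything, its convention has to be known: unless something else is named, an energy here is an electronic energy at ωB97M-V/def2-TZVP on geometries from B3LYP-D3(BJ)/def2-SVP in the gas phase, and a barrier is counted from the reactant at its lowest located minimum. For the saddle point the calculation finds a barrier in electronic energy above the reactant at its lowest located minimum at ωB97M-V/def2-TZVP//B3LYP-D3(BJ)/def2-SVP in the gas phase that comes to 37.7 kcal/mol. On the height of the climb, the blind forecast of 29.0 kcal/mol for the barrier in electronic energy above the reactant at its lowest located minimum at ωB97M-V/def2-TZVP//B3LYP-D3(BJ)/def2-SVP in the gas phase came out 8.7 kcal/mol too low. The two sides are separated by a -18.2 kcal/mol reaction energy in electronic energy between the separate, relaxed molecules of the two sides at ωB97M-V/def2-TZVP//B3LYP-D3(BJ)/def2-SVP in the gas phase. The blind forecast of -17.0 kcal/mol for the reaction energy in electronic energy between the separate, relaxed molecules of the two sides at ωB97M-V/def2-TZVP//B3LYP-D3(BJ)/def2-SVP in the gas phase came out 1.2 kcal/mol too high, which counts as a hit.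

Which other numbers does the same saddle point carry? With the vibrational ground level counted in, going from electronic energy to electronic energy with zero-point energy at B3LYP-D3(BJ)/def2-SVP in the gas phase lowers the barrier, counted from the reactant at its lowest located minimum, by 1.6 kcal/mol. One kind further on, going from electronic energy to enthalpy at B3LYP-D3(BJ)/def2-SVP in the gas phase lowers the barrier, counted from the reactant at its lowest located minimum, by 2.1 kcal/mol. For the free energy, going from electronic energy to free energy (harmonic, 1 atm) at B3LYP-D3(BJ)/def2-SVP in the gas phase moves the barrier, counted from the reactant at its lowest located minimum, by 0.4 kcal/mol, which counts as about the same. What if the low modes are handled after Grimme? Then going from electronic energy to free energy (low modes after Grimme, 1 atm) at B3LYP-D3(BJ)/def2-SVP in the gas phase moves the barrier, counted from the reactant at its lowest located minimum, by 0.8 kcal/mol, which counts as about the same. One question is left, the standard state. The standard state of a free energy for dissolved species refers each of them to a fixed molar concentration where the gas convention refers it to a fixed pressure. Referred to that concentration, the optimised structures yield a barrier in free energy (harmonic, 1 M) above the reactant at its lowest located minimum at ωB97M-V/def2-TZVP//B3LYP-D3(BJ)/def2-SVP in the gas phase that comes to 37.3 kcal/mol.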